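`CCOC(=O)[N-:8]/[N+:7](C)=[N:1]/C.FC(F)(F)[C:5]#[CH:6]>>CCOC(=O)[N:8]1[N:7](C)[N:1](C)[CH:6]=[C:5]1C(F)(F)F`

`CCOC(=O)[N-:8]/[N+:7](C)=[N:1]/C.C[C:5]#[CH:6]>>CCOC(=O)[N:8]1[N:7](C)[N:1](C)[CH:6]=[C:5]1C`

Taken from left to right as drawn, the one reaction is a 1,3-dipolar cycloaddition of an azimine to an alkyne and so is the other.

The azimine on the left-hand side is the same in the trifluoromethyl member and the methyl member: a chain of three nitrogens, N8, N7 and N1, with an ethoxycarbonyl group and a negative formal charge on N8, a methyl group and a positive formal charge on N7, and a methyl group on N1, which is double-bonded to N7. Beside it stands a terminal alkyne, in which a triple bond joins C6, bearing a hydrogen, to C5, bearing the substituent. The right-hand side of each reaction is one neutral molecule, a ring of five atoms: N8, N7, N1, C6 and C5. Two bonds form, N1-C6 and N8-C5, and no link between two atoms is gone. N1-N7 drops to a single bond, and C6-C5, triple on the left-hand side, is a double bond on the right-hand side. The one group that is changed is the substituent on C5: a trifluoromethyl group in the trifluoromethyl member and a methyl group in the methyl member. On the left-hand side it sits directly on C5, an alkyne carbon. On the right-hand side it sits on that same atom, which is now the ring carbon bonded to N8 and C6.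

Reactants and products keep their gas-phase structures, and the solvent model is applied to these in a single-point calculation; for both members the reaction energy is taken between the separate, relaxed molecules of the two sides, right-hand side less left-hand side; neither the kind of energy nor the level changes: each number is an electronic reaction energy at B3LYP-D3(BJ)/def2-SVP; which member has the lower, that is the more negative, reaction energy is said only for differences above 1.0 kcal/mol.

In the gas phase the trifluoromethyl member shows a reaction energy of -68.0 kcal/mol, the methyl member one of -64.0 kcal/mol; the two differ by 4.0 kcal/mol, with the trifluoromethyl member the lower.

Taken in a conductor-like polarizable continuum model of acetonitrile, the reaction energy is -60.9 kcal/mol in the trifluoromethyl member's case and -56.3 kcal/mol in the methyl member's; the trifluoromethyl member's reaction energy is the lower of the two, by 4.6 kcal/mol.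

On paper, the methyl member's reaction forwards and the trifluoromethyl member's backwards add up to an exchange, whose energy is the methyl member's reaction energy less the trifluoromethyl member's.

The shifts from the gas phase to the conductor-like model of acetonitrile are +7.1 kcal/mol (the trifluoromethyl member) and +7.7 kcal/mol (the methyl member); the difference reads +4.0 kcal/mol in the gas phase and +4.6 kcal/mol in the conductor-like model of acetonitrile and so changes by 0.6 kcal/mol.

From 377 reactions of this class 570 pairs were formed and counted: this change of medium shifts a reaction energy by 6.7 kcal/mol and the difference within a pair by 1.4 kcal/mol, median sizes; in eight pairs out of ten the difference changes by at most 3.1 kcal/mol; 447 pairs can be ranked in the gas phase, and in the conductor-like model of acetonitrile the ranking is unchanged in 399, reversed in 4 and lost, as too close, in 44; this pair is part of that count.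

On a further pair from this class, the difference in the gas phase serves as the estimate in the conductor-like model of acetonitrile, to within 3.1 kcal/mol eight times out of ten; in 399 of the 447 ranked pairs the lower member stays the same; single reaction energies are shifted at least twice as much, 6.7 kcal/mol against 1.4 kcal/mol in the median; agreement between the two settings is counted; the accuracy of the continuum model is a separate matter.

The rule, applied to this pair, misses by 0.6 kcal/mol, within the 3.1 kcal/mol allowed; the trifluoromethyl member stays the lower member, in the gas phase and in the conductor-like model of acetonitrile.

How often such an estimate holds was counted on some computed cases of the class; for further cases it may hold less often.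

On the same geometries the more reliable ωB97M-V/def2-TZVP gives gas-phase reaction energies of -65.9 kcal/mol for the trifluoromethyl member and -62.3 kcal/mol for the methyl member.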